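I read the drawing: `C(Oc1[c:5]cccc1Cc1[nH]c2c(cccc2)n1)[CH:4]=[CH2:6]>>[nH]1c(Cc2c3OC[CH:4][CH2:6][c:5]3ccc2)nc2c1cccc2`. C5 is an aryl ring carbon with an open valence. Its neighbour in the ring carries the oxygen. That oxygen holds a methylene, and the methylene holds C4. C4 is double-bonded to the terminal C6. The other neighbour of the oxygen-bearing carbon carries a methylene linked to a benzimidazole.

Now the bonds. C6-C5 forms. C6-C4 becomes a single bond. In the product, C4 carries the open valence.

The step is a closure of a six-membered ring by an aryl radical onto an allyl group.

The forecaster reasoned that an aryl radical would be very reactive. It reasoned that the transition state should be early, with a long forming bond. The forecaster expected the short tether to make the geometry somewhat awkward. It thought the tether would pull the atoms somewhat closer than in an open intermolecular addition. The forecaster judged that the benzimidazole group would have little electronic effect. It expected the freezing of the allyl chain's rotations to cost some additional free energy on top of the electronic barrier.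

Now I look at the saddle point. The optimised structure has C6-C5 of length 2.32 Å at the saddle, beside a C6-C4 distance of 1.34 Å in the transition structure. The forecast of 2.30 Å for C6-C5 lay 0.02 Å too short.

I compare the double bond on the other side. The reactant shows a C6-C4 distance of 1.32 Å in the path's first minimum. For the product I note a C6-C4 length of 1.48 Å in the path's last minimum, beside a C6-C5 length of 1.51 Å at the path's product end.

Next I want the height. For the energies, barriers start from the minimum at the start of the path, in gas-phase free energy (low modes treated after Grimme, at 298 K and 1 atm). The source of geometries and energies is a neural network potential, OrbMol v2.

I get a 7.6 kcal/mol barrier. On this height, the blind guess of 9.0 kcal/mol for the barrier ended up 1.4 kcal/mol too high. One starting conformer stands behind the barrier.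

Where does the step land? The computation yields a reaction energy of -37.4 kcal/mol between the path's two minima. The potential approximates ωB97M-V/def2-TZVPD.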